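`C[CH3:9].[H]/N=[C:6](/C)[NH2:8]`

Given that C6-C9 and N8-H9 form and C9-H9 and C6-N8 break in `C[CH3:9].[H]/N=[C:6](/C)[NH2:8]>>[H]/N=[C:6](/C)[CH2:9]C.[NH3:8]`, what barrier does the step carry, and where does it stand among the steps of its class? The bonds that change in this step: a carbon-carbon bond forms, a hydrogen-nitrogen bond forms, a carbon-hydrogen bond breaks and a carbon-nitrogen bond breaks; the members of its class, steps that start from two molecules, drawn from a public data set and recomputed here, share this pattern. In the steps of one class the same bonds change and the same ones share an atom; the members have at most 10 non-hydrogen atoms.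

One partner is ethane, `C[CH3:9]`, two methyl carbons joined by a single bond. Its reacting carbon C9 bears H9, two further hydrogens and the other methyl carbon. The second partner is acetamidine, `[H]/N=[C:6](/C)[NH2:8]`, and both partners are neutral as drawn. Its reacting carbon C6 bears a methyl group, a double bond to an imine nitrogen that carries one hydrogen, and a single bond to the amino nitrogen N8. N8 bears two hydrogens. At the saddle point, the reacting atoms C6, N8, H9 and C9 form a ring of four atoms, in that order around the ring. H9 passes from C9 to N8, and C9 takes the place of N8 on C6. The new bond C6-C9 gives the imine `[H]/N=[C:6](/C)[CH2:9]C`, in which C6 now carries an ethyl group attached through C9, next to its methyl group and the imine nitrogen. The other product is ammonia, `[NH3:8]`, in which N8 has the former H9 as its third hydrogen.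

Barriers from the separated molecules, in electronic energy, in the gas phase, on geometries optimised at B3LYP-D3(BJ)/def2-SVP. This step's barrier is 89.0 kcal/mol at B3LYP/def2-SVP and 82.9 kcal/mol at B3LYP-D3(BJ)/def2-SVP: it moves by -6.1 kcal/mol. Its class, 130 steps computed alike, has a median of -6.1 kcal/mol for that change, with eight of ten from -7.7 kcal/mol to -4.8 kcal/mol: this step lies inside that span. Take the barrier at B3LYP/def2-SVP of a next step computed alike and add the median of its class; the barrier at B3LYP-D3(BJ)/def2-SVP should lie within 1.6 kcal/mol of that: the sum lay that near in eight of ten or more of the steps counted. With nothing added this step's barriers at B3LYP/def2-SVP and at B3LYP-D3(BJ)/def2-SVP lie 6.1 kcal/mol apart; the class's median added gives a sum of 82.9 kcal/mol, 0.0 kcal/mol away: within the allowance. This step is one of the 130 steps counted.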